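`Br[C:3]#[N+:8][O-:9].N#CCOC(=O)[CH:6]=[CH2:1]>>N#CCOC(=O)[C@@H:6]1[C:3](Br)=[N:8][O:9][CH2:1]1`

`Br[C:3]#[N+:8][O-:9].CC(C)OC(=O)[CH:6]=[CH2:1]>>CC(C)OC(=O)[C@H:6]1[C:3](Br)=[N:8][O:9][CH2:1]1`

The two reactions shown share their class: either one, taken from left to right as drawn, is a 1,3-dipolar cycloaddition of a nitrile oxide to an alkene.

Same in both, the cyanomethyl member and the isopropyl member: the nitrile oxide on the left-hand side. It has bromine on C3, a triple bond from C3 to N8, a positive formal charge on N8, and O9 on N8 with a negative formal charge. Its partner on the left is in each case an alkene with the double bond between C6 and C1, C1 being the terminal methylene end and C6 carrying an ester group. The right-hand side is one molecule, built around a ring of five atoms: C3, N8, O9, C1, C6, and back to C3.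

Reading across the arrow: C3-C6 forms and O9-C1 forms. C3-N8 drops to a double bond, C6-C1 drops to a single bond, and both formal charges are gone. All of this is common to the two members.

The changed group is the one on the single-bonded oxygen of the ester: cyanomethyl in one member, isopropyl in the other. Note its place: C6 holds the carbonyl carbon, that carbon holds the oxygen, and that oxygen holds the group. On either side of the arrow it stands three bonds from C6, neither on an atom whose bonds change nor next to one.

The four numbers rest on the structures optimised at B3LYP-D3(BJ)/def2-SVP; for both members the reaction energy is taken between the separate, relaxed molecules of the two sides, right-hand side less left-hand side; gas phase and electronic energy are common to the four reaction energies; lower means further towards the negative; at 1.0 kcal/mol or less apart, two reaction energies are too close to call.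

At B3LYP/def2-SVP the reaction energy of the cyanomethyl member is -39.8 kcal/mol and that of the isopropyl member -41.1 kcal/mol: the isopropyl member is lower in reaction energy by 1.3 kcal/mol.

For the reaction energy at B3LYP-D3(BJ)/def2-SVP the calculation returns -46.3 kcal/mol for the cyanomethyl member and -48.3 kcal/mol for the isopropyl member; the difference comes to 2.0 kcal/mol, and the lower value belongs to the isopropyl member.

Subtracting the cyanomethyl member's reaction energy from the isopropyl member's gives the energy of a formal exchange: the isopropyl member's reaction forwards, the cyanomethyl member's backwards.

On going from B3LYP/def2-SVP to B3LYP-D3(BJ)/def2-SVP the reaction energy of the cyanomethyl member shifts by -6.5 kcal/mol, the one of the isopropyl member by -7.2 kcal/mol: the difference goes from -1.3 kcal/mol to -2.0 kcal/mol, a change of 0.7 kcal/mol.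

For 865 pairs from 961 reactions of the class, one reaction energy shifts by 7.4 kcal/mol and a pair's difference by 0.6 kcal/mol (median sizes); in eight pairs out of ten the difference changes by 1.3 kcal/mol at most; ranking is possible at B3LYP/def2-SVP for 597 pairs: at B3LYP-D3(BJ)/def2-SVP the ranking comes out the same in 528, opposite in 8, too close to call in 61; this pair was itself counted.

Given a further pair from this class, the difference at B3LYP/def2-SVP serves as the estimate at B3LYP-D3(BJ)/def2-SVP, to within 1.3 kcal/mol eight times out of ten; the lower member stays the lower in 528 of 597 pairs that can be ranked; the 0.6 kcal/mol of a difference compares with 7.4 kcal/mol for a reaction energy on its own: at least double; the 1.3 kcal/mol reflects how the differences scatter, not how accurate either level is.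

The rule, applied to this pair, misses by 0.7 kcal/mol, within the 1.3 kcal/mol allowed; and the isopropyl member keeps the lower reaction energy from B3LYP/def2-SVP to B3LYP-D3(BJ)/def2-SVP.

How often such an estimate holds was counted on some computed cases of the class; for further cases it may hold less often.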